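Study notes, one step, forecast against calculation. The forecaster could see the drawn structures and the bonds that change, and it could see no number of the calculation. Here is the reaction as drawn: `COCCC[N:5]1CN=C(SCc2ccc(Cl)cc2Cl)NC1.Fc1ccc([CH2:4][Br:6])cc1>>COCCC[N@+:5]1([CH2:4]c2ccc(F)cc2)CN=C(SCc2ccc(Cl)cc2Cl)NC1.[Br-:6]`. Read left to right, it is a substitution of halide by a tertiary amine. Reading the drawing, N5 is a ring nitrogen of the substrate with three carbon neighbours, C4 is the methylene carbon of the fluorobenzyl bromide, and Br6 is bonded to C4. N5-C4 forms and C4-Br6 breaks. Both reactants are neutral; the products are a cation with its formal charge on N5 and a bromide anion. The calculation used OrbMol v2, a neural network potential.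

The forecaster pictured N5 attacking C4 from the side opposite the bromine. It reasoned that no solvent would be there to stabilise the charge that builds up, so the carbon-bromine bond should have to stretch considerably before the separating charge could pay for itself. It expected N5 to be close to C4 in that transition state. The forecaster judged that the benzylic position should help. It judged N5 a moderately poor nucleophile because the neighbouring ring carbons should weaken its lone pair. The forecaster thought the N-H bond of the ring could reach the departing bromide and give real stabilisation. It reasoned that joining two molecules into one ordered unit should add a free-energy cost on top of the electronic barrier. For the transition state it expected a carbon-bromine bond stretched beyond its normal length. It expected the forming N5-C4 bond to be longer than the final bond.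

Now the calculation's side. The zero is the separated molecules, the scale gas-phase free energy (Grimme, 1 M), where nothing else is named.

How high is the step? The calculation lands on a barrier that comes to 33.1 kcal/mol. Only one starting conformer was followed. The blind forecast of 25.0 kcal/mol for the barrier came out 8.1 kcal/mol too low. For the two sides of the step there is a reaction energy that comes to 95.5 kcal/mol between the separate, relaxed molecules of the two sides.

Then the bonds. Charges and Wiberg bond orders are those of GFN2-xTB. The bond being made comes with N5-C4 at 1.53 Å at the product end of the path, next to N5-C4 at 1.97 Å at the transition state. The forecast of 2.10 Å for N5-C4 came out 0.13 Å too long, which counts as a hit. The optimised saddle point also has N5-C4 with a bond order of 0.36.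

Now the bond being broken. The calculation opens with C4-Br6 at 1.96 Å at the reactant end of the path. Next to that stand C4-Br6 with a bond order of 0.44 at the transition state and C4-Br6 at 2.61 Å. The forecast of 2.50 Å for C4-Br6 came out 0.11 Å too short, which counts as a hit. The potential learned from ωB97M-V/def2-TZVPD. The uphill reaction energy belongs to the gas phase, where nothing solvates the ions that form; in a polar solvent such an alkylation as a rule runs downhill.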